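The bonds to make and break can be read off the reaction `FC(F)(F)/[CH:7]=[CH:8]/[O:1][CH2:4][CH:3]=[CH2:9]>>FC(F)(F)[C@H:7]([CH2:9][CH:3]=[CH2:4])[CH:8]=[O:1]`: C7-C9 has to be made and O1-C4 has to be broken. This is a Claisen rearrangement of an allyl vinyl ether, and the vinyl end carries a trifluoromethyl group.

Start on the left-hand side. The trifluoromethyl group sits on C7, and C7 is double-bonded to C8. C8 carries O1, and the trifluoromethyl group and O1 stand on opposite sides of that double bond as drawn. O1 is tied to C4, a methylene carbon, and C4 is tied to C3. C3 is double-bonded to C9, a methylene end. So the chain runs C7, C8, O1, C4, C3, C9, a line of six atoms with a double bond at each end. The two ends of that line are C7 and C9, and those are the two carbons that have to meet.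

The double bonds have to move as well. C8-O1 rises to a double bond, and C7-C8 drops to a single bond. C4-C3 rises to a double bond, and C3-C9 drops to a single bond. The ether oxygen O1 ends up as the aldehyde oxygen, with C8 as the aldehyde carbon. C4, once bound to oxygen, is now the methylene end of a terminal alkene, with C3 as its inner carbon. C9 is now the methylene link between that alkene and C7. C7 holds four different groups in the product: a hydrogen, the trifluoromethyl group, C8 and C9. The product is drawn as one enantiomer, with C7 as its stereocentre. Nothing leaves and nothing comes in, so the two sides are isomers.

At the saddle point the reacting atoms form a ring of six atoms, in the shape of a boat. How high does that boat stand?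

Each number in a solvent rests on single points at the gas-phase geometries, in electronic energy at B3LYP-D3(BJ)/def2-SVP, and is set against the gas phase; the barrier is counted from the minimum at the reactant end of the path; up to 0.5 kcal/mol counts as about the same. For this rearrangement the calculation finds a barrier of 31.2 kcal/mol in the gas phase. For acetonitrile, the conductor-like model lowers the barrier by 1.2 kcal/mol; SMD lowers it by 1.1 kcal/mol. For toluene, the conductor-like model lowers the barrier by 0.6 kcal/mol; SMD lowers it by 0.6 kcal/mol. Acetonitrile leaves the barrier 0.6 kcal/mol below where toluene leaves it, both in the conductor-like model. Charges are IAO charges. The labelled atoms are O1, C3, C4, C7, C8 and C9 of the structures as drawn: C7-C9 forms, O1-C4 breaks, C8-O1 and C4-C3 rise to double bonds, and C7-C8 and C3-C9 drop to single bonds. The labelled atoms bear 0.13 e more charge, whatever its sign, at the transition state than at the reactant end of the path. Take 100 steps computed alike whose labelled atoms bear over 0.10 e more charge, signs aside, at the transition state: acetonitrile in the conductor-like model lowers the barrier in 64 of them, leaves it about the same in 20 and raises it in 16; this step is among the 64 with the lower barrier; in SMD acetonitrile lowers this step's barrier.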